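`C[N+:2]([B-:6](F)(F)[CH2:1][C:7](c1cccc(C#N)c1)=[CH2:4])=[CH2:5]>>C[N:2]([B:6](F)F)[CH2:5][CH2:4][C:7](c1cccc(C#N)c1)=[CH2:1]`

`CC[C:7](=[CH2:4])[CH2:1][B-:6](F)(F)[N+:2](C)=[CH2:5]>>CC[C:7]([CH2:4][CH2:5][N:2](C)[B:6](F)F)=[CH2:1]`

Read from left to right, both reactions drawn here are of one class: each is a transfer of the allyl group from boron to the imine carbon within the adduct of an allylborane with an imine, over a ring of six, giving an aminoborane.

The single change between the two structures lies at C7: the 3-cyanophenyl member carries there a benzene ring with a cyano group meta to the point of attachment, and the ethyl member carries an ethyl group. All else in the two reactants is drawn alike. In each, N2 bears a methyl group, is doubly bonded to the methylene carbon C5 and carries a formal positive charge. B6 is attached to N2, bears two fluorines and the methylene carbon C1, and carries a formal negative charge. C1 is bonded to C7, and C7 is doubly bonded to the terminal methylene carbon C4.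

In both reactions C4-C5 forms and C1-B6 breaks. C7-C1 rises to a double bond, C4-C7 drops to a single bond and N2-C5 drops to a single bond. B6 and N2 stay bonded to each other, and neither atom carries a formal charge in the drawn product.

As drawn, C7 gains no neighbour and loses none. The varied group therefore sits on an atom next to both C1, where a bond breaks, and C4, where a bond forms. The products are neutral: N2 holds its methyl group, B6 with its two fluorines, and a chain through C5 and C4 to C7, which keeps the varied group and is now doubly bonded to the terminal methylene carbon C1.

The level B3LYP-D3(BJ)/def2-SVP and the gas phase apply to every barrier here; both kinds of energy are computed on one set of geometries, optimised at B3LYP-D3(BJ)/def2-SVP, with the harmonic frequencies from there; at 1.0 kcal/mol or less a gap counts as too close to call; the zero of both barriers is the reactant at its lowest located minimum; 298.15 K and 1 atm, ideal gas, are the conditions of the free energies.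

In electronic energy the calculation gives 4.7 kcal/mol for the 3-cyanophenyl member and 3.7 kcal/mol for the ethyl member, a gap of 1.0 kcal/mol: too close to call.

In free energy, the 3-cyanophenyl member has a barrier of 6.4 kcal/mol and the ethyl member one of 5.0 kcal/mol, a gap of 1.4 kcal/mol with the ethyl member as the lower.

From electronic energy to free energy the 3-cyanophenyl member's barrier moves by +1.7 kcal/mol and the ethyl member's by +1.3 kcal/mol; with its sign, as the ethyl member's barrier less the 3-cyanophenyl member's, the gap reads -1.0 kcal/mol and then -1.4 kcal/mol: a move of 0.4 kcal/mol.

Across 182 counted pairs of 134 reactions in this class, the same change of the kind of energy moves a barrier by 1.6 kcal/mol in the median and a pair's gap by 0.3 kcal/mol, sizes without sign; eight of ten gaps move by 0.6 kcal/mol or less; taken over the 117 pairs whose gap is called in electronic energy: the same order in free energy in 106, the other order in none, too close to call in 11; this pair is one of those counted.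

Where a further pair of the class comes in, what the gap is in electronic energy serves as the estimate in free energy, and eight of ten stay within 0.6 kcal/mol of that; against a gap's 0.3 kcal/mol, a barrier's own median move is 1.6 kcal/mol: twice as much or more; how true the harmonic treatment is lies outside these numbers.

This pair's gap moves by 0.4 kcal/mol, within the allowance of 0.6 kcal/mol; in electronic energy the two are too close to call; in free energy the ethyl member has the lower barrier.

How often such an estimate holds was counted on some computed cases of the class; for further cases it may hold less often.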